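Two bonds form in `[CH:6]#[N+:8][O-:5].C/[N:4]=[CH:9]/CC(F)F>>C[N:4]1[CH:6]=[N:8][O:5][C@H:9]1CC(F)F`: C6-N4 and O5-C9. As drawn, from left to right, this step is a 1,3-dipolar cycloaddition of a nitrile oxide to an imine. In `[CH:6]#[N+:8][O-:5]`, C6 carries one hydrogen and is triply bonded to N8; N8 bears the positive formal charge, and O5, joined to N8, bears the negative one. In `C/[N:4]=[CH:9]/CC(F)F`, N4 carries a methyl group and is doubly bonded to C9, and C9 carries a hydrogen and a difluoroethyl group. C6 and O5 are the two outer atoms of the chain C6, N8, O5; N4 and C9 are the two atoms of the double bond in the other molecule. C6 bonds to N4 and O5 bonds to C9, so a ring closes. The product `C[N:4]1[CH:6]=[N:8][O:5][C@H:9]1CC(F)F` has a ring of five atoms, N4, C6, N8, O5 and C9, and it bears no formal charge. In that ring N4-C9 drops to a single bond, and C6-N8, drawn triple in the reactant, is drawn double. C9 now carries four different groups: its hydrogen, O5, N4 and the difluoroethyl group. N8 stays bonded to C6 and O5, and N4 keeps its methyl group.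

For the path, energies are given in electronic energy at B3LYP-D3(BJ)/def2-SVP in the gas phase and a barrier is counted from the complex of the two partners, unless something else is named. Likewise, by bond order is meant the Wiberg bond order in the IAO basis. Where does the transition state lie? The transition state is reached at 20% of the stretch of the path in which the bonds change. The atoms to look at there are C6, N4, O5 and C9: 20% into the stretch of the path in which the bonds change, the electronic energy at B3LYP-D3(BJ)/def2-SVP in the gas phase stands at 13.3 kcal/mol above the complex of the two partners; C6-N4 is 1.99 Å long (bond order 0.36), O5-C9 is 2.62 Å long (0.13). How high does the transition state stand? The calculation gives a barrier of 13.3 kcal/mol at B3LYP-D3(BJ)/def2-SVP in the gas phase, in electronic energy, above the complex of the two partners. Beside it stands a barrier of 16.1 kcal/mol at ωB97M-V/def2-TZVP//B3LYP-D3(BJ)/def2-SVP in the gas phase, in electronic energy, above the complex of the two partners. How far have the two forming bonds come at the transition state? The two forming bonds have made 22% of their change in bond order at the transition state, on average: by that measure (under 40% early, over 60% late) it is early; where it lies on the way, in per cent of the stretch, is another measure.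

Do C6-N4 and O5-C9 change together or one after the other? Along the path O5-C9 lags behind C6-N4. In numbers, C6-N4 is half changed at 29% of the stretch of the path in which the bonds change, and O5-C9 is half changed at 69% of that stretch. The path runs in two stages through a single transition state, with no minimum between them. The bonds to look at next are C6-N4 and O5-C9: 75% into the stretch of the path in which the bonds change, the electronic energy at B3LYP-D3(BJ)/def2-SVP in the gas phase stands at 13.2 kcal/mol below the complex of the two partners; C6-N4 is 1.44 Å long (bond order 0.99), O5-C9 is 1.92 Å long (0.56). The path goes on beyond the point at 75% of that stretch: the energy there is still 21.8 kcal/mol above the minimum at the product end of the path. The step has a reaction energy of -35.0 kcal/mol at B3LYP-D3(BJ)/def2-SVP in the gas phase, in electronic energy, between the minima at the two ends of the path.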